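Two bonds have to be made in `CCC(=O)/[C:2](C)=[S+:3]/[O-:8].CC(=O)[C:4]#[CH:6]>>CCC(=O)[C@:2]1(C)[S:3][O:8][C:4](C(C)=O)=[CH:6]1`: C2-C6 and O8-C4. None is drawn as broken outright. C2-S3 drops to a single bond, and C6-C4 drops to a double bond. The new ring holds C2, S3, O8, C4 and C6, five atoms in all, with the methyl and propanoyl groups on C2 and the acetyl group on C4. The step drawn here, read from left to right, is a 1,3-dipolar cycloaddition of a sulfine (a thiocarbonyl oxide) to an alkyne. This sulfine has two forms, and this step starts from the one with the larger group on carbon across from the oxygen; its barrier and reaction energy count from that form alone. How high is the saddle point that lies between these structures, and how many numbers can carry the name of its barrier? What happens to the barrier when the kind of energy changes, and what happens when only the level changes? Here the level is ωB97M-V/def2-TZVP//B3LYP-D3(BJ)/def2-SVP in the gas phase, energies are told in electronic energy and a barrier is measured from the separated molecules, save where something else is named. Counted that way, the two molecules face a 20.7 kcal/mol barrier at ωB97M-V/def2-TZVP//B3LYP-D3(BJ)/def2-SVP in the gas phase, in electronic energy, above the separated molecules. Nothing moves in the structures from here on: the saddle point stays the same, and only the accounting changes.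

The bare electronic energy is the start of a ladder. With zero-point energy the saddle point carries a 21.7 kcal/mol barrier at ωB97M-V/def2-TZVP//B3LYP-D3(BJ)/def2-SVP in the gas phase, in electronic energy with zero-point energy, above the separated molecules. Enthalpy brings a 21.1 kcal/mol barrier at ωB97M-V/def2-TZVP//B3LYP-D3(BJ)/def2-SVP in the gas phase, in enthalpy, above the separated molecules. Free energy brings a 35.2 kcal/mol barrier at ωB97M-V/def2-TZVP//B3LYP-D3(BJ)/def2-SVP in the gas phase, in free energy (harmonic, 1 atm), above the separated molecules. At B3LYP-D3(BJ)/def2-SVP in the gas phase, free energy (harmonic, 1 atm) in place of electronic energy raises the barrier, counted from the separated molecules, by 14.5 kcal/mol. The treatment of low modes is the next choice, and it gives a 35.7 kcal/mol barrier at ωB97M-V/def2-TZVP//B3LYP-D3(BJ)/def2-SVP in the gas phase, in free energy (low modes after Grimme, 1 atm), above the separated molecules. The standard state is the reference concentration to which a free energy of dissolved species refers. Changing that reference gives a 33.3 kcal/mol barrier at ωB97M-V/def2-TZVP//B3LYP-D3(BJ)/def2-SVP in the gas phase, in free energy (harmonic, 1 M), above the separated molecules. With both choices made, the step has a 33.8 kcal/mol barrier at ωB97M-V/def2-TZVP//B3LYP-D3(BJ)/def2-SVP in the gas phase, in free energy (low modes after Grimme, 1 M), above the separated molecules.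

The structures can also stay fixed while the method of the single-point energy changes. What does the electronic barrier read across the levels at hand? Level after level on the same structures (the saddle point and the minima on both sides, from B3LYP-D3(BJ)/def2-SVP), the barrier in electronic energy above the separated molecules in the gas phase reads 10.5 kcal/mol at B3LYP-D3(BJ)/def2-SVP, 15.5 kcal/mol at M06-2X/6-311+G(d,p), 21.3 kcal/mol at M06-2X/def2-TZVP, 23.5 kcal/mol at ωB97X-D/def2-TZVP and 20.7 kcal/mol at ωB97M-V/def2-TZVP. Each value can be set against the level that supplied the geometries. First, in electronic energy in the gas phase, the change from B3LYP-D3(BJ)/def2-SVP to M06-2X/6-311+G(d,p)//B3LYP-D3(BJ)/def2-SVP raises the barrier, counted from the separated molecules, by 5.0 kcal/mol. Next, in electronic energy in the gas phase, the change from B3LYP-D3(BJ)/def2-SVP to M06-2X/def2-TZVP//B3LYP-D3(BJ)/def2-SVP raises the barrier, counted from the separated molecules, by 10.8 kcal/mol. Then, in electronic energy in the gas phase, the change from B3LYP-D3(BJ)/def2-SVP to ωB97X-D/def2-TZVP//B3LYP-D3(BJ)/def2-SVP raises the barrier, counted from the separated molecules, by 13.0 kcal/mol.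

Where does the step lead? The reaction has a -52.5 kcal/mol reaction energy at B3LYP-D3(BJ)/def2-SVP in the gas phase, in electronic energy, between the minima at the two ends of the path. The step shows a -45.8 kcal/mol reaction energy at ωB97M-V/def2-TZVP//B3LYP-D3(BJ)/def2-SVP in the gas phase, in electronic energy, between the minima at the two ends of the path.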